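Could you walk me through this step from its structures, and tell me what margin to keep on a further step of its class?

Gladly; start with the drawing and with what sits at the atoms that react: `COC(OC)[C:1]([C-:7](C(F)(F)F)[N+:8](C)=[CH2:5])=[O:4]>>COC(OC)[C:1]1=[C:7](C(F)(F)F)[N:8](C)[CH2:5][O:4]1`. As drawn, from left to right, this step is a ring closure of an acyl azomethine ylide to a 4-oxazoline.

On the left stands one open chain with two formal charges. C7 carries the formal negative charge and bears a trifluoromethyl group. Its other two neighbours are C1 and N8. N8 carries the formal positive charge, bears a methyl group and is doubly bonded to C5, a methylene end with two hydrogens. C1 is a carbonyl carbon, doubly bonded to O4, and its remaining neighbour is a dimethoxymethyl group, a carbon with two methoxy groups and one hydrogen. Along the chain, O4, C1, C7, N8 and C5 make up a run of five atoms, with the oxygen at one end and the methylene carbon at the other.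

On the right stands a neutral molecule with a five-membered ring, which holds one oxygen, one nitrogen and three carbons. The two ends of that run are joined here: C5-O4 forms, and it is the new bond of the step. No pair of atoms bonded on the left is parted on the right. Among the pairs already bonded, N8-C5 drops to a single bond. C1-O4 drops to a single bond as well. C7-C1 rises to a double bond, the one double bond of the ring. C5 is a methylene carbon with N8 and O4 as its neighbours in the ring. N8 and C7 carry no formal charge on the right.

The comparison is of electronic energies in the gas phase; a reaction energy is the difference between the reactant and the product, each at its lowest located minimum; both levels are run on one set of geometries, from B3LYP-D3(BJ)/def2-SVP. From M06-2X/def2-TZVP to ωB97M-V/def2-TZVP this step's reaction energy goes from -13.2 kcal/mol to -14.9 kcal/mol; that is a shift of -1.7 kcal/mol. Over 55 counted steps of this class, shifts run from -1.5 kcal/mol to -0.7 kcal/mol in eight cases of ten, with a median of -1.2 kcal/mol; among those counted, this step lies under that span. For a further step in this class, take 1.2 kcal/mol off its reaction energy at M06-2X/def2-TZVP to estimate the one at ωB97M-V/def2-TZVP, give or take 0.5 kcal/mol, that span's farthest reach from its median; that margin is on the change of level alone. For this step the rule yields -13.2 kcal/mol less 1.2 kcal/mol, that is -14.4 kcal/mol; the calculation at ωB97M-V/def2-TZVP has -14.9 kcal/mol; the two values lie 0.5 kcal/mol apart, inside the margin; without the median shift the two values lie 1.7 kcal/mol apart; since the margin is the span's longer side, a step beyond the end nearer the median can still lie inside it.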